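Question: which bonds change in the step `O=C(C(F)(F)F)[C:5](/[CH:8]=[CH:7]\[CH:9]=[CH2:3])=[CH2:6]>>O=C(C(F)(F)F)[C:5]1=[CH:8][CH:7]=[CH:9][CH2:3][CH2:6]1`, how high is its barrier, and where does that barrier stand among steps of its class?

Answer: The trifluoroacetyl group sits on C5, an inner carbon of the reacting chain; its carbonyl carbon is bonded to C5 and lies outside the reacting atoms, and its three fluorines sit on the carbon beyond that. C6, bonded to C5, is a bare methylene terminus, and C3, at the opposite end of the chain, is the other methylene terminus. C8, C7 and C9 each carry one hydrogen and no other substituent. As drawn, from left to right, this step is a 6 pi electrocyclic ring closure.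

The reactant is an open triene of six chain carbons, in the order C6, C5, C8, C7, C9, C3, with double bonds between C5 and C6, between C8 and C7, and between C9 and C3. As drawn, C5 and C9 stand cis across the C7-C8 double bond. C3 and C6 share no bond in the reactant. In this step C3-C6 forms, and this new bond closes the ring. C3-C9 drops to a single bond, C7-C8 drops to a single bond, and C5-C6 drops to a single bond. C9-C7 rises to a double bond, and C8-C5 rises to a double bond. No bond breaks, no hydrogen changes its carbon, and the carbon-oxygen double bond of the trifluoroacetyl group stays as drawn. The product `O=C([C:5]1=[CH:8][CH:7]=[CH:9][CH2:3][CH2:6]1)C(F)(F)F` has a new six-membered carbon ring, in which C3 and C6 are adjacent methylene carbons and C5 bears the trifluoroacetyl group on its ring double bond to C8.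

On geometries from B3LYP-D3(BJ)/def2-SVP throughout: electronic energies in the gas phase, with barriers from the reactant at its lowest located minimum. This step's barrier reads 23.1 kcal/mol at M06-2X/def2-TZVP and 23.6 kcal/mol at ωB97M-V/def2-TZVP, a move by +0.5 kcal/mol. Eight of ten of the 171 steps of its class computed alike show a move between -1.0 kcal/mol and +0.2 kcal/mol, with a median of -0.4 kcal/mol: this step lies over the upper end of that span. The class's median move, -0.4 kcal/mol, is small: what counts on a next step of this class computed alike is the allowance: the barrier at M06-2X/def2-TZVP with the median added came within 0.6 kcal/mol of the barrier at ωB97M-V/def2-TZVP in eight of ten or more of these steps. For this step the sum did not come within the allowance: 22.7 kcal/mol, 0.9 kcal/mol from its barrier at ωB97M-V/def2-TZVP.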